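The bonds of each molecule stay the same on both sides of the step, and the start and the end share the same drawing. The step, each time, is a turn about the bond between two aromatic rings, through the flat form. The angle about that axis is the coordinate that carries each molecule from start to end, while the rings themselves keep their atoms and their connections. OrbMol v2 (a neural network potential) provided both geometries and energies.

The opening example is `[cH:8]1[c:2](-[c:7]2[n:4](/[N:1]=C/c3cn(-c4ccc(C)cc4)nc3-c3ccncc3)c(c3c(cccc3)[n:3]2)=O)[c:6](C)ccc1`, molecule A. C7 belongs to a quinazolinone core, a pyrimidine ring fused to a benzene ring, with a carbonyl group attached beside N4, and C2 belongs to a separate benzene ring. An imine chain leads away from the core to a pyrazole ring that carries a pyridine ring and a methylphenyl group. Of the four atoms beside the axis of molecule A, N3 is bare, N4 bears a nitrogen substituent, C8 bears a hydrogen and C6 bears a methyl group. In the flat form of molecule A N4 lines up with C8, and N3 with C6.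

The next example is `[c:10]1(-[c:13]2[c:12]([CH3:16])c3c([o:14]2)ccc(Cl)c3)[cH:11]c(C(OC)=O)n[n:15]1C(=O)N`, molecule B. C10 belongs to a pyrazole ring, and a further carbon of that ring carries a methyl ester. C13 belongs to the furan part of a benzofuran, whose benzene part carries a chlorine atom. Of the four atoms beside the axis of molecule B, C12 bears a methyl group, O14 is bare, N15 bears an acyl carbon and C11 bears a hydrogen. In the flat form of molecule B C12 lines up with C11, and O14 with N15.

The last example is `CSCC[C@H](N[C:24](=O)[c:17]1ccc(C#Cc2cnccc2)[cH:23][c:18]1-[c:21]1[c:22](ccc[cH:19]1)C)C(=O)O`, molecule C. Both axis atoms belong to benzene rings. The ring holding C18 also carries an alkyne that leads to a pyridine ring, and C24 is the carbonyl carbon of an amide whose nitrogen bears a methionine residue. Of the four atoms beside the axis of molecule C, C23 bears a hydrogen, C17 bears an acyl carbon, C19 bears a hydrogen and C22 bears a methyl group. At the top of the barrier C17 of molecule C faces C19 and C23 faces C22.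

How do the barriers rank? Values are gas-phase electronic energy, measured from the starting form. The calculation assigns a barrier of 6.6 kcal/mol for molecule B and locates a saddle point 11.6 kcal/mol above the start for molecule A. It also locates a saddle point 18.5 kcal/mol above the start for molecule C. Each barrier comes from one starting conformer only. The geometry at each saddle point marks the passage. At the top of the barrier the twist about C13-C10 of molecule B comes to 13°; it is about 65° in the starting form and about 60° in the final form. Where C12 of molecule B passes C11, H16···H11 closes to 2.25 Å at the top of the barrier. The twist about C7-C2 of molecule A reads 5° at the top of the barrier, against about 70° in the starting form and about 75° in the final form. Where N4 of molecule A passes C8, N1···H8 closes to 2.01 Å at the top of the barrier. At the top of the barrier the twist about C18-C21 of molecule C comes to 3°; it is about 70° in the starting form and about 60° in the final form. C24-C17 of molecule C turns as well on the way. Where C17 of molecule C passes C19, C24···H19 closes to 2.06 Å at the top of the barrier. From the lowest barrier to the highest the order is molecule B, molecule A, molecule C. The end minus the start of molecule B comes to 0.1 kcal/mol, and the two count as level. These are different molecules, so a gap in barrier need not come from the axis alone. Each axis has its own set of flanking atoms, and the rings and chains further out differ as well, among them an ester, an imine and an alkyne. End minus start of molecule A comes to 0.4 kcal/mol, and the two count as level. One saddle point was found per molecule, and more may exist. End minus start of molecule C is 0.6 kcal/mol, too little to call one the lower. The potential was trained to match ωB97M-V in def2-TZVPD.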